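What sits on and next to the reacting atoms? The azide `N#CC[N:5]=[N+:2]=[N-:3]` is a chain of three nitrogens: N5 bears a methylene group that carries a cyano group, N2 in the middle has the formal positive charge, and the end atom N3 has the formal negative charge and bears no further group. In the alkene `COC(=O)[CH:8]=[CH2:1]`, C8 bears the methyl ester group and one hydrogen, and C1 is the methylene end.

What do the two molecules become? The whole reaction, with these labels, is `N#CC[N:5]=[N+:2]=[N-:3].COC(=O)[CH:8]=[CH2:1]>>COC(=O)[C@@H:8]1[N:5](CC#N)[N:2]=[N:3][CH2:1]1`.

The step drawn here, read from left to right, is a 1,3-dipolar cycloaddition of an azide to an alkene.

Which atoms are joined? N5, the nitrogen with the cyanomethyl group, is joined to C8, the carbon with the ester group. N3, the unsubstituted end of the nitrogen chain, is joined to C1, the methylene end of the alkene.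

Which bonds change? Two bonds form: N5-C8 and N3-C1. N5-N2 drops to a single bond, and C8-C1 drops to a single bond. N2-N3 is drawn double on both sides of the arrow. No bond is drawn as broken, and every atom of both molecules stays in the product.

What is new in the product? The new bonds close a five-membered ring that holds three nitrogens and two carbons. N5 now bears three single bonds, the formal charges are gone, and C8 is a stereocentre that bears the ester group.

What shape do the reacting atoms take on the way? At the saddle point they form a ring of five atoms, and the ester carbonyl group is s-trans to the reacting C8-C1 double bond.

Both barriers count from the separated molecules, at B3LYP-D3(BJ)/def2-SVP in the gas phase, with geometries and harmonic frequencies of that level; in this class two molecules meet at the saddle point.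

Added here is the change in zero-point energy, the energy that a molecule's vibrations keep even at absolute zero.

7.8 kcal/mol in electronic energy, 9.2 kcal/mol with zero-point energy: a correction of +1.4 kcal/mol.

In the 470 reactions counted for this class the median correction is +1.1 kcal/mol, four in five from +0.9 kcal/mol to +1.4 kcal/mol.

A margin of 0.3 kcal/mol around the electronic barrier plus 1.1 kcal/mol took in at least four in five of these reactions: keep it for a further reaction.

This reaction's own sum, 8.9 kcal/mol, misses the computed 9.2 kcal/mol by 0.3 kcal/mol: inside the margin. With the geometries unchanged, a better level, ωB97M-V/def2-TZVP, gives this step an electronic barrier of 15.0 kcal/mol.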